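Put this step on the board and read it with me: `C[C:6](=[O:8])[C@@:1](O)([O-:2])[CH:4](C)C>>C[C@:6]([O-:8])([C:1](O)=[O:2])[CH:4](C)C`. The forecaster thought straight away of the alkoxide oxygen O2 as the driving charge. The step drawn here, read from left to right, is a 1,2-shift of a carbon group in the hydroxide adduct of an aliphatic 1,2-diketone, the migration step of the benzilic acid rearrangement.

What can you read off the drawing? On the left, C1 is a tetrahedral carbon with four neighbours: a hydroxyl oxygen, the negatively charged O2, C4 of the isopropyl group and C6 of the acetyl group. C6 carries a methyl group and a double bond to O8. On the right, C6 carries the methyl group, O8 as a negatively charged oxygen, C4 and C1, and C1 is a carboxylic acid carbon. So C4-C6 forms and C1-C4 breaks, while O2-C1 rises to a double bond and C6-O8 drops to a single bond.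

Now suppose you have only this drawing. How would you reason toward a barrier? The forecaster reasoned that the lone pair on O2 would push into the C1-C4 bond. C4 should then slide with its bonding pair onto C6. O8 should take up the negative charge.

How readily should C4 go? The forecaster judged that a secondary alkyl carbon would move more readily than a methyl. The forecaster argued that its two methyl groups would stabilise partial positive character on the bridging carbon, a premise that is probably mistaken, since the migrating carbon in such an anionic shift is usually carbanion-like. The forecaster thought that an alkyl group would offer no pi system to spread the bridging, so the barrier should not be low. The forecaster concluded with a figure for the barrier on these points.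

And what would the saddle point look like? The forecaster pictured C4 bridging C1 and C6. C1-C4 should be stretched, and the forming C4-C6 should be somewhat longer still. The forecaster concluded that this transition state would be central.

Now to the calculation. The saddle point carries a single imaginary frequency of 287i cm-1. Take the breaking bond to begin with. The optimised reactant has C1-C4 measuring 1.56 Å at the reactant end of the path. At the saddle point you find C1-C4 measuring 2.14 Å at the transition state. The forecast of 1.98 Å for C1-C4 was 0.16 Å too short.

Turn now to the forming bond. The path ends with C4-C6 measuring 1.59 Å at the product end of the path. The computed saddle point has C4-C6 measuring 2.30 Å at the transition state. The forecast of 2.12 Å for C4-C6 was 0.18 Å too short.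

Lengths are one measure and bond orders are another, and here the charges are IAO charges and the bond orders are of Wiberg's kind, in the IAO basis, at B3LYP-D3(BJ)/ma-def2-SVP (with p functions on hydrogen). At the saddle point you can read C1-C4 with a bond order of 0.35 at the transition state and C4-C6 with a bond order of 0.28. Beside these stand O2-C1 with a bond order of 1.45 and C6-O8 with a bond order of 1.48.

How far has each of the two main bonds come on its journey? C1-C4 has made 64% of its change in bond order, and C4-C6 has made 31% of its change in bond order. On average the two forming and breaking bonds stand at 47% of their change in bond order. The blind forecast that the transition state would be central holds: this is a central transition state.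

Set the two bonds against each other and you get this: at the transition state, C1-C4 is further along than C4-C6. Now the sequence. Along the path C1-C4 changes before C4-C6.

What does the motion at the saddle point look like? C1-C4 makes up 54% of the stretching of the two forming and breaking bonds in the imaginary mode, and C4-C6 makes up 46% of the stretching of the two forming and breaking bonds in the imaginary mode. And how many stages are there? The path runs in one stage.

That leaves the energies, so you need the convention. Note it down: what follows is electronic energy at ωB97M-V/def2-TZVP on geometries from B3LYP-D3(BJ)/ma-def2-SVP (with p functions on hydrogen) in a conductor-like polarizable continuum model of water wherever nothing else is named, with each barrier counted from the reactant at its lowest located minimum; the geometries were optimised in that medium too. The step as a whole comes with a reaction energy in electronic energy between the separate, relaxed molecules of the two sides at ωB97M-V/def2-TZVP//B3LYP-D3(BJ)/ma-def2-SVP (with p functions on hydrogen) in a conductor-like polarizable continuum model of water that comes to -5.2 kcal/mol.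

And the climb to the saddle point, how high is it? The calculation gives a barrier in electronic energy above the reactant at its lowest located minimum at ωB97M-V/def2-TZVP//B3LYP-D3(BJ)/ma-def2-SVP (with p functions on hydrogen) in a conductor-like polarizable continuum model of water that comes to 24.2 kcal/mol. The blind forecast of 18.0 kcal/mol for the barrier in electronic energy above the reactant at its lowest located minimum at ωB97M-V/def2-TZVP//B3LYP-D3(BJ)/ma-def2-SVP (with p functions on hydrogen) in a conductor-like polarizable continuum model of water was 6.2 kcal/mol too low.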